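`C[SiH:9](C)[C@H:3]1[CH:4]=[CH:7][CH:6]=[C:5]1c1ccoc1`

The drawn five-membered ring carries the dimethylsilyl group on its saturated carbon C3, and the furan ring sits on the neighbouring ring carbon C5: `C[SiH:9](C)[C@H:3]1[CH:4]=[CH:7][CH:6]=[C:5]1c1ccoc1>>C[SiH:9](C)[C@@:5]1(c2ccoc2)[CH:3]=[CH:4][CH:7]=[CH:6]1`. Reading across the arrow, Si9-C3 breaks and Si9-C5 forms. C3-C4 rises to a double bond and C6-C7 rises to a double bond, while C5-C6 drops to a single bond and C7-C4 drops to a single bond. As drawn, from left to right, this step is a [1,5]-sigmatropic shift of a silyl group around a cyclopentadiene ring.

The forecaster pictured silicon bridging two ring carbons at the saddle point. The forecaster reasoned that bringing silicon onto a substituted carbon and twisting the furan would add to the cost of the migration. The forecaster reasoned that the furan on C5 would be conjugated with the diene in the reactant. The forecaster argued that the furan would be pulled out of conjugation in the product, where C5 would be a quaternary carbon. The product should therefore lie above the reactant. The forecaster assumed that the new ring would still be a full cyclopentadiene.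

For the numbers that come next, energies are given in electronic energy at ωB97M-V/def2-TZVP//B3LYP-D3(BJ)/def2-SVP in the gas phase, unless something else is named, and a barrier is counted from the reactant at its lowest located minimum. The calculation gives a barrier of 15.7 kcal/mol in electronic energy above the reactant at its lowest located minimum at ωB97M-V/def2-TZVP//B3LYP-D3(BJ)/def2-SVP in the gas phase. For the height of the saddle point, the blind forecast of 16.0 kcal/mol for the barrier in electronic energy above the reactant at its lowest located minimum at ωB97M-V/def2-TZVP//B3LYP-D3(BJ)/def2-SVP in the gas phase was 0.3 kcal/mol too high, which counts as a hit.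

The kind of energy can now be varied. The zero-point term brings a barrier of 15.4 kcal/mol in electronic energy with zero-point energy above the reactant at its lowest located minimum at ωB97M-V/def2-TZVP//B3LYP-D3(BJ)/def2-SVP in the gas phase. The enthalpy of activation is the difference in enthalpy between the saddle point and the reactant, with the zero-point energy and thermal terms included. Its value appears as a barrier of 14.9 kcal/mol in enthalpy above the reactant at its lowest located minimum at ωB97M-V/def2-TZVP//B3LYP-D3(BJ)/def2-SVP in the gas phase. Passing to free energy yields a barrier of 16.4 kcal/mol in free energy (harmonic, 1 atm) above the reactant at its lowest located minimum at ωB97M-V/def2-TZVP//B3LYP-D3(BJ)/def2-SVP in the gas phase. The treatment of the low modes brings a barrier of 16.1 kcal/mol in free energy (low modes after Grimme, 1 atm) above the reactant at its lowest located minimum at ωB97M-V/def2-TZVP//B3LYP-D3(BJ)/def2-SVP in the gas phase. The change of standard state gives a barrier of 16.4 kcal/mol in free energy (harmonic, 1 M) above the reactant at its lowest located minimum at ωB97M-V/def2-TZVP//B3LYP-D3(BJ)/def2-SVP in the gas phase. Its counterpart for the low modes is a barrier of 16.1 kcal/mol in free energy (low modes after Grimme, 1 M) above the reactant at its lowest located minimum at ωB97M-V/def2-TZVP//B3LYP-D3(BJ)/def2-SVP in the gas phase.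

The level of theory is the other thing varied here. Keeping the structures of the saddle point and of the minima on both sides as B3LYP-D3(BJ)/def2-SVP gave them, the barrier in electronic energy above the reactant at its lowest located minimum in the gas phase is 18.1 kcal/mol at B3LYP-D3(BJ)/def2-SVP, 15.5 kcal/mol at PBE0-D3(BJ)/def2-TZVP, 17.9 kcal/mol at ωB97X-D/6-311+G(d,p) and 15.7 kcal/mol at ωB97M-V/def2-TZVP. Taken singly, set against B3LYP-D3(BJ)/def2-SVP, PBE0-D3(BJ)/def2-TZVP//B3LYP-D3(BJ)/def2-SVP lowers the barrier, counted from the reactant at its lowest located minimum, by 2.6 kcal/mol, both in electronic energy in the gas phase. In the same comparison, set against B3LYP-D3(BJ)/def2-SVP, ωB97X-D/6-311+G(d,p)//B3LYP-D3(BJ)/def2-SVP moves the barrier, counted from the reactant at its lowest located minimum, by 0.2 kcal/mol, which counts as about the same, both in electronic energy in the gas phase.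

The step ends with a 4.0 kcal/mol reaction energy in electronic energy between the minima at the two ends of the path at ωB97M-V/def2-TZVP//B3LYP-D3(BJ)/def2-SVP in the gas phase. Next comes a 5.8 kcal/mol reaction energy in electronic energy between the minima at the two ends of the path at B3LYP-D3(BJ)/def2-SVP in the gas phase. Beside these stands a 5.0 kcal/mol reaction energy in electronic energy between the separate, relaxed molecules of the two sides at ωB97M-V/def2-TZVP//B3LYP-D3(BJ)/def2-SVP in the gas phase. The blind forecast of 4.0 kcal/mol for the reaction energy in electronic energy between the separate, relaxed molecules of the two sides at ωB97M-V/def2-TZVP//B3LYP-D3(BJ)/def2-SVP in the gas phase was 1.0 kcal/mol too low, which counts as a hit.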